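`N[CH:6]1[CH2:3]C[CH:2]1[O:9]O`

Which groups sit on the reacting atoms, as you read them off the drawing? C6 carries an amino group and one hydrogen, C2 carries a hydroperoxy group, bonded through O9, and one hydrogen, and C3 is a methylene with no group on it. Here is the step: `N[CH:6]1[CH2:3]C[CH:2]1[O:9]O>>N[CH:6]([O:9]O)[CH:2]1C[CH2:3]1`. The class of this step gathers steps that start from one molecule, drawn from two public data sets and recomputed alike, in each of which, as here, a carbon-carbon bond forms, a carbon-oxygen bond forms, a carbon-carbon bond breaks and a carbon-oxygen bond breaks. Membership goes by the changing bonds and by which of them share an atom, not by what else the molecule bears; the largest member has 10 non-hydrogen atoms.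

What is the reactant? It is a cyclobutane with its amino and hydroperoxy groups on neighbouring ring carbons, C6 and C2. You reach C3 from C6 by one bond, and from C2 only through C6 or the unlabelled methylene of the ring. Which bonds change? Look at the two that go: C6-C3 breaks, and that opens the four-membered ring. C2-O9 breaks, and that takes the hydroperoxy group off C2. Now the two that are new: C2-C3 forms, and C6-O9 forms. What do the reacting atoms make at the saddle point? There they make up a ring of four atoms: C2, C3, C6 and O9. And the product? You now have a cyclopropane, its new three-membered ring closed by C2, C3 and the unlabelled methylene, and C6 stands outside that ring, bearing both the amino group and the hydroperoxy group.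

Counted from the minimum at the reactant end of the path: electronic energies, gas phase, geometries from B3LYP-D3(BJ)/def2-SVP throughout. This step's barrier reads 65.5 kcal/mol at B3LYP-D3(BJ)/def2-SVP and 71.0 kcal/mol at ωB97M-V/def2-TZVP, a move by +5.5 kcal/mol. Among the 95 steps of its class computed alike the median move is +4.9 kcal/mol; between +1.5 kcal/mol and +8.1 kcal/mol lie eight of ten: this step lies inside that span. A next step of this class computed alike: its barrier at B3LYP-D3(BJ)/def2-SVP plus the class's median, give or take 3.4 kcal/mol, is what to expect at ωB97M-V/def2-TZVP: it held in eight of ten or more of these steps. For this step the sum of 65.5 kcal/mol and the median is 70.4 kcal/mol; the barrier at ωB97M-V/def2-TZVP is 71.0 kcal/mol, 0.6 kcal/mol away, within the allowance; without the median the distance is 5.5 kcal/mol. The 95 steps counted include this step.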